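Which bonds have to be made and broken in `COC(OC)[CH2:1][OH:5].C/[CH:2]=[N:9]/C>>COC(OC)[CH:1]=[O:5].C[CH2:2][NH:9]C`?

As drawn, from left to right, this step is an uncatalysed transfer of two hydrogens from an alcohol to an imine.

H1-C1 and O5-H5 break, and H1-C2 and H5-N9 form. H1 passes from carbon to carbon, and H5 passes from oxygen to nitrogen.

What does the alcohol carry at its reacting atoms? The alcohol is `COC([CH2:1][OH:5])OC`. C1 bears O5, H1 and a second hydrogen, and O5 bears H5. The remaining bond of C1 goes to a carbon with two methoxy groups and one hydrogen.

What does the imine carry at its reacting atoms? The imine is `C/[CH:2]=[N:9]/C`. C2 bears a methyl group and one hydrogen, and N9 bears a methyl group. The two methyl groups are drawn on opposite sides of the double bond between C2 and N9.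

What do the two molecules become? C1-O5 rises to a double bond. The aldehyde `COC([CH:1]=[O:5])OC` has C1 as its carbonyl carbon. C2-N9 drops to a single bond. In the amine `C[CH2:2][NH:9]C`, C2 is the methylene carbon of an ethyl group on N9, and N9 also bears the former H5 and a methyl group.

As its zero a barrier has the separated molecules; all barriers rest on electronic energies from B3LYP-D3(BJ)/def2-SVP; every structure stays as optimised in the gas phase; a solvent model changes the energy alone. The barrier of this step is 18.9 kcal/mol in the gas phase, 19.1 kcal/mol in a conductor-like polarizable continuum model of toluene, and the shift is +0.2 kcal/mol. Across the 167 steps counted in this class, the shifts centre on a median of +0.8 kcal/mol, with eight of ten inside +0.4 kcal/mol to +1.1 kcal/mol; this step belongs to those counted and lies below that span. As for a further step of this class, the barrier in the conductor-like model of toluene is estimated as the one in the gas phase plus 0.8 kcal/mol; the margin that goes with the estimate is 0.4 kcal/mol (so far does the span reach from its median); no error of a continuum model is in that margin, only the spread of the shift. Taking this step as the case, 18.9 kcal/mol plus 0.8 kcal/mol is 19.7 kcal/mol; computed in the conductor-like model of toluene, the barrier is 19.1 kcal/mol, a distance of 0.6 kcal/mol, outside the margin; the barrier in the gas phase, left as it is, lies 0.2 kcal/mol from the value computed in the conductor-like model of toluene: nearer than the rule's estimate. B3LYP-D3(BJ)/def2-SVP puts this step's gas-phase barrier too low: on the same geometries ωB97M-V/def2-TZVP gives 29.5 kcal/mol.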